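Question: in the step `C[B@@H-:8](c1ccc(C(F)(F)F)cc1)[N+:4](C)=[CH2:6]>>C[B:8](c1ccc(C(F)(F)F)cc1)[N:4](C)[CH3:6]`, which bonds change, how far have they come at the transition state, and how high is the barrier?

On the left, B8 carries a methyl group, a phenyl ring bearing a trifluoromethyl group, and H8, and it is bound to N4. N4 carries a second methyl group and a double bond to C6, a methylene end. As drawn, B8 bears the formal negative charge and N4 the formal positive one; the product has neither formal charge. Which bonds must change? The bond H8-C6 forms, B8-H8 breaks, and C6-N4 drops to a single bond in the same step.

As drawn, from left to right, this step is a hydride shift from boron to carbon in the Lewis adduct of a borane and an imine. The step starts from the Lewis adduct of the borane and the imine, and the B-N bond stays; the saddle point and the path are computed here for that adduct alone, in the gas phase.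

How long are the two reacting bonds at the saddle point? The optimised saddle point shows lengths of 1.88 Å for H8-C6 and 1.27 Å for B8-H8 at the transition state. For scale, the optimised minima have B8-H8 at 1.23 Å at the reactant end of the path and H8-C6 at 1.09 Å at the product end of the path.

How far has each bond changed? By bond order is meant the Wiberg bond order in the IAO basis, by charge the IAO charge. H8-C6 has made 12% of its change in bond order at the transition state, and B8-H8 has made 20% of its change in bond order. Around N4, the calculation has C6-N4 with a bond order of 1.51 and B8-N4 with a bond order of 0.58. Where on the path does this place the saddle point? The saddle point is early, and along the path the bonds change in one stage.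

What charge does the moving hydrogen carry? The calculation assigns H8 with a charge of -0.05 e at the reactant end of the path and H8 with a charge of 0.01 e at the transition state. The carbon that receives it has C6 with a charge of -0.07 e at the reactant end of the path and C6 with a charge of 0.00 e at the transition state.

How high is the step? Unless something else is named, an energy here is an electronic energy at B3LYP-D3(BJ)/def2-SVP in the gas phase and a barrier is counted from the minimum at the reactant end of the path. In the calculation, the barrier in electronic energy above the minimum at the reactant end of the path in the gas phase, always with the saddle point and the minima on both sides as optimised at B3LYP-D3(BJ)/def2-SVP, comes to 30.0 kcal/mol at B3LYP-D3(BJ)/def2-SVP, 28.1 kcal/mol at PBE0-D3(BJ)/def2-SVP, 30.0 kcal/mol at ωB97X-D/6-311+G(d,p) and 29.8 kcal/mol at ωB97X-D/def2-SVP. And with a continuum around the adduct? For the polar case, at B3LYP-D3(BJ)/def2-SVP, in electronic energy, the SMD (solvation model based on density) continuum model of acetonitrile in place of the gas phase raises the barrier, counted from the reactant at its lowest located minimum, by 3.0 kcal/mol.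

Where does the step end? The computed path closes with a -32.2 kcal/mol reaction energy in electronic energy between the minima at the two ends of the path at B3LYP-D3(BJ)/def2-SVP in the gas phase.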